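Student: If I quote a barrier for this ring opening, how far does the number move when the level of theory changes?

Tutor: Let us begin with the step itself, and read the structures as drawn. The reactant `C=C1[C-:1](O)[C:3](=[CH2:6])[NH+:8]1C` is a ring of four atoms, one nitrogen and three carbons. N8 carries a methyl group, a hydrogen and a formal positive charge. C1 carries a hydroxy group and a formal negative charge. C3 lies between C1 and N8 and bears the methylene end C6 outside the ring. The remaining ring carbon, joined to both C1 and N8, also bears a methylene group outside the ring. In the product `C=C([C:1](O)=[C:3]=[CH2:6])[NH:8]C` the ring is gone and both formal charges have vanished. N8-C3 breaks. C1-C3 rises to a double bond. C3 now holds two double bonds in a row, one to C1 and one to C6, while N8 stays attached to the other carbon as a methylamino group. At the saddle point the reacting atoms form a ring of four atoms.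

The saddle point and the minima on both sides of it were optimised at B3LYP-D3(BJ)/def2-SVP in the gas phase, and every other level is a single point on those same geometries. Before any energy appears, one convention: what follows is electronic energy at B3LYP-D3(BJ)/def2-SVP in the gas phase wherever nothing else is named, with each barrier counted from the minimum at the reactant end of the path.

Your question now splits into three. What does the dispersion term do to the barrier? What happens on going to each of the other two levels? And how high is the barrier itself at every level?

Take the dispersion term to begin with: at B3LYP-D3(BJ)/def2-SVP, in electronic energy, the D3(BJ) dispersion term moves the barrier, counted from the minimum at the reactant end of the path, by 0.1 kcal/mol, which counts as about the same.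

Next comes the change of level, one name at a time. Set against B3LYP-D3(BJ)/def2-SVP, M06-2X/def2-TZVP//B3LYP-D3(BJ)/def2-SVP raises the barrier, counted from the minimum at the reactant end of the path, by 3.1 kcal/mol, both in electronic energy in the gas phase. For the remaining level, set against B3LYP-D3(BJ)/def2-SVP, ωB97M-V/def2-TZVP//B3LYP-D3(BJ)/def2-SVP raises the barrier, counted from the minimum at the reactant end of the path, by 2.2 kcal/mol, both in electronic energy in the gas phase.

With the shifts in hand, we can turn to the barriers, in the same order of levels. The starting value is a barrier in electronic energy above the minimum at the reactant end of the path at B3LYP-D3(BJ)/def2-SVP in the gas phase that comes to 8.0 kcal/mol. Leaving out the dispersion term, the calculation finds a barrier in electronic energy above the minimum at the reactant end of the path at B3LYP/def2-SVP//B3LYP-D3(BJ)/def2-SVP in the gas phase that comes to 7.9 kcal/mol. The third value is a barrier in electronic energy above the minimum at the reactant end of the path at M06-2X/def2-TZVP//B3LYP-D3(BJ)/def2-SVP in the gas phase that comes to 11.1 kcal/mol. The fourth is a barrier in electronic energy above the minimum at the reactant end of the path at ωB97M-V/def2-TZVP//B3LYP-D3(BJ)/def2-SVP in the gas phase that comes to 10.2 kcal/mol.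

What about the energy released between the two minima? Here too the levels go in the same order. The opening of the ring comes with a reaction energy in electronic energy between the minima at the two ends of the path at B3LYP-D3(BJ)/def2-SVP in the gas phase that comes to -30.8 kcal/mol. The single points then give a reaction energy in electronic energy between the minima at the two ends of the path at B3LYP/def2-SVP//B3LYP-D3(BJ)/def2-SVP in the gas phase that comes to -31.5 kcal/mol. After that stands a reaction energy in electronic energy between the minima at the two ends of the path at M06-2X/def2-TZVP//B3LYP-D3(BJ)/def2-SVP in the gas phase that comes to -29.4 kcal/mol. The series closes with a reaction energy in electronic energy between the minima at the two ends of the path at ωB97M-V/def2-TZVP//B3LYP-D3(BJ)/def2-SVP in the gas phase that comes to -30.0 kcal/mol.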